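On the board we have `C[C:6]1(C)[O:2][CH:8]=[C:3]1Cl>>C[C:6](C)=[C:3](Cl)[CH:8]=[O:2]`, and the one bond drawn as breaking is O2-C6. Let us go round the ring and see what else has to change. O2-C8 rises to a double bond, C3-C6 rises to a double bond, and C8-C3 drops to a single bond. The reactant is a four-membered ring with one oxygen in it, and the two methyl groups on C6 and the chlorine on C3 stay where they are. The product is an open chain that ends in an aldehyde group.

The step drawn here, read from left to right, is a four-electron ring opening of a 2H-oxete.

So what do we want to know about this step? How high is its saddle point? How far does that height move as we go from one kind of energy to the next? And from which point do we count it?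

We start by fixing our convention: the level is ωB97M-V/def2-TZVP//B3LYP-D3(BJ)/def2-SVP in the gas phase and the energies are given in electronic energy, unless something else is named; a barrier is counted from the reactant at its lowest located minimum. The bare starting figure is a barrier of 28.5 kcal/mol in electronic energy above the reactant at its lowest located minimum at ωB97M-V/def2-TZVP//B3LYP-D3(BJ)/def2-SVP in the gas phase.

Now we walk along the kinds of energy. Next on the board comes a barrier of 26.6 kcal/mol in electronic energy with zero-point energy above the reactant at its lowest located minimum at ωB97M-V/def2-TZVP//B3LYP-D3(BJ)/def2-SVP in the gas phase. As a correction on its own, going from electronic energy to electronic energy with zero-point energy at B3LYP-D3(BJ)/def2-SVP in the gas phase lowers the barrier, counted from the reactant at its lowest located minimum, by 1.9 kcal/mol. Then we write down a barrier of 26.7 kcal/mol in enthalpy above the reactant at its lowest located minimum at ωB97M-V/def2-TZVP//B3LYP-D3(BJ)/def2-SVP in the gas phase.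

The free energy of activation is the difference in Gibbs free energy between the saddle point and the reactant, the quantity that enters the rate constant of transition state theory. For our ring the calculation places it at a barrier of 26.3 kcal/mol in free energy (harmonic, 1 atm) above the reactant at its lowest located minimum at ωB97M-V/def2-TZVP//B3LYP-D3(BJ)/def2-SVP in the gas phase. As a correction, going from electronic energy to free energy (harmonic, 1 atm) at B3LYP-D3(BJ)/def2-SVP in the gas phase lowers the barrier, counted from the reactant at its lowest located minimum, by 2.2 kcal/mol. Treating the low modes separately brings us to a barrier of 26.4 kcal/mol in free energy (low modes after Grimme, 1 atm) above the reactant at its lowest located minimum at ωB97M-V/def2-TZVP//B3LYP-D3(BJ)/def2-SVP in the gas phase. Changing the standard state, we write a barrier of 26.3 kcal/mol in free energy (harmonic, 1 M) above the reactant at its lowest located minimum at ωB97M-V/def2-TZVP//B3LYP-D3(BJ)/def2-SVP in the gas phase, and beside it a barrier of 26.4 kcal/mol in free energy (low modes after Grimme, 1 M) above the reactant at its lowest located minimum at ωB97M-V/def2-TZVP//B3LYP-D3(BJ)/def2-SVP in the gas phase.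

What about the zero of the count? Our step starts from one molecule, and the path itself has a minimum at that end. Counting from there, we have a barrier of 28.5 kcal/mol in electronic energy above the minimum at the reactant end of the path at ωB97M-V/def2-TZVP//B3LYP-D3(BJ)/def2-SVP in the gas phase.

Where does the step lead? We find a reaction energy in electronic energy between the minima at the two ends of the path at ωB97M-V/def2-TZVP//B3LYP-D3(BJ)/def2-SVP in the gas phase that comes to -21.9 kcal/mol. We also find a reaction energy in electronic energy between the minima at the two ends of the path at B3LYP-D3(BJ)/def2-SVP in the gas phase that comes to -27.1 kcal/mol.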